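How high is the barrier of the step `CC(=O)[N-:4]/[N+:7](C)=[N:8]/C.FC(F)[C:3]#[CH:2]>>CC(=O)[N:4]1[N:7](C)[N:8](C)[CH:2]=[C:3]1C(F)F`, and what does its transition state look like?

The forecaster pictured the three nitrogens as a dipole whose ends N4 and N8 would add across the triple bond in one transition state. The step drawn here, read from left to right, is a 1,3-dipolar cycloaddition of an azimine to an alkyne. In this step, partner A is `C/[N:8]=[N+:7](\C)[N-:4]C(C)=O`, which bears N4, N7 and N8, and partner B is `[CH:2]#[C:3]C(F)F`, which bears C2 and C3. Two new bonds form, N8-C2 and N4-C3. N8-N7 is drawn as a double bond in partner A and as a single bond in the product, and C2-C3 is drawn as a triple bond in partner B and as a double bond in the product. The product, `CC(=O)[N:4]1[C:3](C(F)F)=[CH:2][N:8](C)[N:7]1C`, holds a five-membered ring. N4 carries the acetyl group, N7 and N8 each carry a methyl group, C3 carries the difluoromethyl group and C2 carries one hydrogen.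

The forecaster reasoned that the acetyl group would delocalize the anionic character of N4 and leave it electron-rich. It reasoned that the difluoromethyl group should make the alkyne a reasonable electrophilic partner. The forecaster inferred that a bent dipole of this kind should be reactive toward such an activated terminal alkyne. It guessed a barrier above the complex of the two partners on these grounds.

The forecaster reasoned that the acetyl group on N4 and the difluoromethyl group on C3 would make their approach difficult, while N8 would meet the bare terminal carbon C2. It argued that the difluoromethyl group should also stabilize negative character forming at C3 if N8 led at C2. The forecaster concluded that N8-C2 should be the shorter forming bond at the transition state and N4-C3 the longer one. The forecaster assumed that both distances would stay beyond their final bond lengths and that the alkyne would be little distorted. It concluded that the transition state should be early.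

The calculation now takes over from the structures. For everything below, the level is ωB97M-V/def2-TZVP//B3LYP-D3(BJ)/def2-SVP in the gas phase and the energies are given in electronic energy, unless something else is named; a barrier is counted from the complex of the two partners. Along the reaction coordinate, the path has a single stage.

The optimised transition state has N8-C2 at 2.01 Å at the transition state. The forecast of 2.15 Å for N8-C2 came out 0.14 Å too long, which counts as a hit. The other new bond appears as N4-C3 at 2.27 Å. The forecast of 2.35 Å for N4-C3 came out 0.08 Å too long, which counts as a hit. In the finished ring the two bonds stand as N8-C2 at 1.41 Å at the product end of the path and N4-C3 at 1.42 Å.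

For the electron count in these bonds, bond orders are Wiberg bond orders in the IAO basis, at B3LYP-D3(BJ)/def2-SVP. The new bonds appear as N8-C2 with a bond order of 0.40 at the transition state and N4-C3 with a bond order of 0.26. Within the partners the calculation has N8-N7 with a bond order of 1.35 and C2-C3 with a bond order of 2.45. Measured as progress, N8-C2 has made 36% of its change in bond order, and N4-C3 has made 25% of its change in bond order. On average the two forming bonds stand at 31% of their change in bond order. The blind forecast that the transition state would be early holds: the saddle point is early.

Turning to the frontier orbitals, partner A has the HOMO of partner A at -6.4 eV at B3LYP-D3(BJ)/def2-SVP and the LUMO of partner A at -2.1 eV at B3LYP-D3(BJ)/def2-SVP. Partner B has the HOMO of partner B at -8.5 eV at B3LYP-D3(BJ)/def2-SVP and the LUMO of partner B at -0.1 eV at B3LYP-D3(BJ)/def2-SVP. Across the two partners, the gap from the HOMO of partner A to the LUMO of partner B at B3LYP-D3(BJ)/def2-SVP, 6.3 eV, and the gap from the HOMO of partner B to the LUMO of partner A at B3LYP-D3(BJ)/def2-SVP, 6.4 eV, are about the same.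

The energies of the path remain. Between its two ends lies a -55.3 kcal/mol reaction energy in electronic energy between the minima at the two ends of the path at ωB97M-V/def2-TZVP//B3LYP-D3(BJ)/def2-SVP in the gas phase. Bringing each partner into its transition-state shape has a price, and the electronic distortion energy of partner B at B3LYP-D3(BJ)/def2-SVP in the gas phase, 11.6 kcal/mol, is larger than that of partner A, 7.5 kcal/mol. The 7.5 kcal/mol of electronic energy to distort partner A, the 11.6 kcal/mol of electronic energy to distort partner B and the electronic interaction energy of -14.5 kcal/mol between them add up to the barrier of 4.6 kcal/mol in electronic energy above the separated molecules at B3LYP-D3(BJ)/def2-SVP in the gas phase. The height asked for in the question is a 20.1 kcal/mol barrier in electronic energy above the complex of the two partners at ωB97M-V/def2-TZVP//B3LYP-D3(BJ)/def2-SVP in the gas phase. The blind forecast of 13.0 kcal/mol for the barrier in electronic energy above the complex of the two partners at ωB97M-V/def2-TZVP//B3LYP-D3(BJ)/def2-SVP in the gas phase came out 7.1 kcal/mol too low.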